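`CC[B:5](CC)[CH2:1]/[CH:9]=[CH:4]/OC(F)(F)F>>CC[B:5](CC)[C@@H:4](OC(F)(F)F)[CH:9]=[CH2:1]`

`CC[B:5](CC)[CH2:1]/[CH:9]=[CH:4]/F>>CC[B:5](CC)[C@@H:4](F)[CH:9]=[CH2:1]`

Read from left to right, both reactions drawn here are of one class: each is a 1,3-borotropic shift of an allylboron compound.

The single change between the two structures is the group on C4: the trifluoromethoxy member has a trifluoromethoxy group there, bonded through its oxygen, and the fluoro member has a fluorine atom. Everything else in the two drawings is the same. Each starting molecule has a boron atom, B5, that carries two ethyl groups and a three-carbon chain. The chain starts at the methylene carbon C1, bonded to B5, and runs through C9 to C4, with a double bond between C9 and C4. C4 also holds one hydrogen. In both reactions B5-C4 forms and B5-C1 breaks, so the boron ends up on the opposite end of the chain. In the same step C1-C9 rises to a double bond and C9-C4 drops to a single bond. The changed group stays on C4, so it sits directly on the atom that gains the bond to boron, two bonds along the chain from C1. The ethyl groups on B5 stay as they are. In the products C1 and C9 make up a vinyl group on C4, and C4 carries four different groups: hydrogen, the boron, the vinyl group and the changed group.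

The zero of both barriers is the reactant at its lowest located minimum; the level and the medium stay the same throughout: B3LYP-D3(BJ)/def2-SVP, in the gas phase; the geometries come from B3LYP-D3(BJ)/def2-SVP for both kinds of energy, the harmonic frequencies from the same level; two barriers that lie 1.0 kcal/mol or less apart count as too close to call; the zero-point-corrected energy is the electronic energy plus the zero-point energy of the harmonic vibrations.

In electronic energy one finds a barrier of 14.5 kcal/mol for the trifluoromethoxy member and of 16.5 kcal/mol for the fluoro member; the trifluoromethoxy member's is the lower by 2.0 kcal/mol.

For the trifluoromethoxy member the barrier in the zero-point-corrected energy is 15.1 kcal/mol, for the fluoro member it is 17.8 kcal/mol; the trifluoromethoxy member's is the lower by 2.7 kcal/mol.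

The trifluoromethoxy member's barrier moves by +0.6 kcal/mol from electronic energy to the zero-point-corrected energy, the fluoro member's by +1.3 kcal/mol; the gap, the fluoro member's barrier less the trifluoromethoxy member's, goes from +2.0 kcal/mol to +2.7 kcal/mol: a move of 0.7 kcal/mol.

Over 130 counted pairs, made of 95 reactions of this class, by size, the median move is 0.5 kcal/mol for a barrier and 0.3 kcal/mol for a gap, and eight gaps of ten move by 0.6 kcal/mol or less; 88 of the pairs have a gap that is called in electronic energy: in the zero-point-corrected energy the order is kept in 72 of these, turned round in none and too close to call in 16; the count takes in this pair too.

If a further pair of this class is in question, the estimate of the gap in the zero-point-corrected energy is the gap in electronic energy, to within 0.6 kcal/mol in eight cases of ten; a barrier by itself moves by 0.5 kcal/mol in the median, more than a gap (0.3 kcal/mol) but less than twice as far; what is counted is what the change of the kind of energy does to a pair's gap, not the error of the harmonic treatment.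

The gap of this pair moves by 0.7 kcal/mol, which lies beyond the 0.6 kcal/mol that covers eight cases of ten; the trifluoromethoxy member has the lower barrier in electronic energy and in the zero-point-corrected energy alike: the order holds.

How often such an estimate holds was counted on some computed cases of the class; for further cases it may hold less often.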